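Start at the sulfonyl end of `[O:3]1S(=O)(=O)CCc2c([n:2][n:8]([c:1]12)-[c:9]1[c:7](ccc[cH:4]1)[Cl:5])-c1ccc(cc1)Cl`, molecule A. From the sulfur, an ethylene bridge runs to a pyrazole carbon, and the ring fused there comes back through C1 and O3 to the sulfur. Walk around the pyrazole: the carbon past the fusion carries a para-chlorophenyl ring, then comes N2, then N8, and N8-C9 leads out to a chlorinated benzene ring.

Now `Clc1c(N2c3nc(N(C)C)[n:10][c:13](-[c:17]4[c:14]([Cl:15])ccc[cH:18]4)[c:16]3[CH2:12]NC2=O)c(ccc1)Cl`, molecule B, from its dimethylamino end. That group sits on a pyrimidine carbon between the ring nitrogens. The pyrimidine is fused to a cyclic urea, whose nitrogen carries a dichlorophenyl ring, and past N10 we reach C13, where C17-C13 leads out to a chlorinated benzene ring.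

In each the step is a turn around the bond between two aromatic rings, through the plane. What the pair shares at the axis: a benzene ring on one side and a nitrogen heterocycle on the other. What differs: in molecule A the axis leaves N8 of a pyrazole, while in molecule B it leaves C13 of a pyrimidine. A neural network potential named OrbMol v2 provided coordinates and energies.

Molecule A now. Of the four atoms beside the axis of molecule A, N2 is bare, C1 belongs to a fused ring, C4 bears a hydrogen and C7 bears a chlorine. The twist about N8-C9 of molecule A is about 60° at the start, 0° at the saddle point and about 70° at the end. Which atoms meet as the rings go past each other? At the transition state C1 of molecule A faces C4 and N2 faces C7. The torsion C1-N8-C9-C7 of molecule A measures 180° at the saddle point. At the transition state, where C1 of molecule A meets C4, O3···H4 is down to 2.06 Å. Where N2 of molecule A passes C7, the nearest approach is N2···Cl5 at 2.84 Å. Next, the axis and the angle beside it. At the start N8-C9 of molecule A is 1.42 Å, at the saddle point 1.43 Å, at the end 1.42 Å. The angle N8-C9-C7 of molecule A reads 124° in the transition structure, against 121° at the start and 121° at the end. The zero is the starting form, with gas-phase electronic energy. The computation finds a barrier of 8.6 kcal/mol for molecule A. One starting conformer of each molecule was followed. The end minus the start of molecule A comes to 0.5 kcal/mol, and the two count as level.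

On to molecule B, read in the same order. Next to the axis of molecule B, C16 belongs to a fused ring, N10 is bare, C14 bears a chlorine and C18 bears a hydrogen. The twist about C17-C13 of molecule B is about 75° at the start, 5° in the transition state and about 75° at the end. At the transition state C14 of molecule B faces N10 and C18 faces C16. The torsion C14-C17-C13-C16 of molecule B measures -174° at the saddle point. Where C14 of molecule B passes N10, Cl15···N10 closes to 2.82 Å at the saddle point. Where C18 of molecule B passes C16, the nearest approach is H18···H12 at 1.81 Å. At the start C17-C13 of molecule B is 1.49 Å, at the saddle point 1.51 Å, at the end 1.49 Å. The angle C18-C17-C13 of molecule B moves from 120° through 121° at the transition state to 120°. The same passage here costs a barrier of 14.2 kcal/mol for molecule B. Each molecule has a single computed saddle point here, and others may exist. End minus start of molecule B is 0.0 kcal/mol, too little to call one the lower. The potential aims to copy ωB97M-V in def2-TZVPD.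

Now the pair side by side. The barrier of molecule B is 5.6 kcal/mol higher than that of molecule A. A note on that comparison for my own review. The molecules differ in more than the groups beside the axis.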